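`C[C@:5]12C[C@H](C3CC3)[C@H:4]([CH:2]=[N:7]1)[N:9]=[N:3]2>>C[C:5]1=[N:7][CH:2]=[CH:4][C@@H](C2CC2)C1.[N:9]#[N:3]`

`CS[C@@H]1C[C@:5]2(C)[N:7]=[CH:2][C@H:4]1[N:9]=[N:3]2>>CS[C@@H]1C[C:5](C)=[N:7][CH:2]=[CH:4]1.[N:9]#[N:3]`

The pair shown is made of two reactions of a single class: each time, from left to right as drawn, a retro-Diels-Alder loss of dinitrogen from the bridged adduct of an azine and an alkene or allene.

In the cyclopropyl member and the methylthio member alike, the left-hand side is one bridged molecule and the right-hand side is two molecules: a six-membered ring and dinitrogen. On the left, C5, which carries a methyl group, and C4 are the bridgeheads. Three two-atom bridges join them: N3 and N9, N7 and C2, and a saturated pair of carbons. Between the two sides, C5-N3 breaks and N9-C4 breaks. N3 and N9 stand on the right as dinitrogen, with N3-N9 a triple bond where the left has a double bond. The six-membered ring on the right holds N7. In that ring, C5-N7 rises to a double bond, C4-C2 rises to a double bond and C2-N7 drops to a single bond.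

The one group that is changed sits on the saturated bridge: a cyclopropyl group in the cyclopropyl member, a methylthio group, attached through sulfur, in the methylthio member. On both sides it stands on the ring carbon bonded to C4, next to an atom whose bonds change. On the right, C4 is one end of the C4-C2 double bond.

Reaction energies are ranked with their signs, the more negative being the lower, and not ranked at 1.0 kcal/mol or less apart; neither the kind of energy nor the level changes: each number is an electronic reaction energy at B3LYP-D3(BJ)/def2-SVP; reactants and products keep their gas-phase structures, and the solvent model is applied to these in a single-point calculation; right-hand side less left-hand side, taken between the separate, relaxed molecules of the two sides: that is either member's reaction energy. Taken in the gas phase, the reaction energy is -31.5 kcal/mol in the cyclopropyl member's case and -35.2 kcal/mol in the methylthio member's; the methylthio member's reaction energy is the lower of the two, by 3.7 kcal/mol. For the reaction energy in a conductor-like polarizable continuum model of toluene the calculation returns -30.0 kcal/mol for the cyclopropyl member and -33.8 kcal/mol for the methylthio member; the difference comes to 3.8 kcal/mol, and the lower value belongs to the methylthio member. The methylthio member's reaction energy less the cyclopropyl member's equals the energy of an exchange on paper, in which the methylthio member's reaction runs forwards and the cyclopropyl member's backwards. Between the gas phase and the conductor-like model of toluene the shifts in reaction energy are +1.5 kcal/mol for the cyclopropyl member, +1.4 kcal/mol for the methylthio member; the difference between the two changes by 0.1 kcal/mol, from -3.7 kcal/mol to -3.8 kcal/mol. For this class the count runs over 416 pairs, which draw on 385 reactions: signs aside, the median is 1.3 kcal/mol for a reaction energy's shift and 0.2 kcal/mol for a difference's change, and 0.4 kcal/mol bounds the change in eight pairs out of ten; a lower member can be named in the gas phase in 191 pairs: in the conductor-like model of toluene the same member is lower in 179, the other in none, and the call is too close in 12; the pairs counted for the class include this pair. Looking ahead to the next pair of this class, take the difference as it stands in the gas phase and use that value in the conductor-like model of toluene: eight pairs out of ten stay within 0.4 kcal/mol; in 179 of the 191 ranked pairs the lower member stays the same; for a single reaction energy the median shift is 1.3 kcal/mol: at least twice a difference's 0.2 kcal/mol; whether the continuum model is right in itself, these counts do not say. For this pair the rule is off by 0.1 kcal/mol, a miss within the 0.4 kcal/mol that covers eight pairs in ten; the ranking is the same both times: the methylthio member lies lower in the gas phase and in the conductor-like model of toluene.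

How often such an estimate holds was counted on some computed cases of the class; for further cases it may hold less often.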